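`[H]/N=[CH:8]/[CH2:3][CH2:4][C:5](=O)CC`

The bonds C5-C8, C4-C5 and C3-C8 are the ones to be made and broken in `[H]/N=[CH:8]/[CH2:3][CH2:4][C:5](=O)CC>>[CH2:4]=[CH2:3].[H]/N=[CH:8]/[C:5](=O)CC`. What changes in this step is this: a carbon-carbon bond forms, two carbon-carbon bonds break and a carbon-carbon single bond becomes a double bond; the class of this step holds steps that start from one molecule, taken from two public data sets and computed anew, that share one pattern of such changes with it. Of a structure only the changing bonds, and which of them have an atom in common, decide on membership; 10 non-hydrogen atoms is the largest member's size. The reactant is a single open chain. C8 is the imine carbon: it carries one hydrogen and a double bond to a nitrogen that bears a hydrogen of its own. C3 and C4 are methylene carbons, each with two hydrogens, and they link C8 to C5. C5 is the carbonyl carbon of a ketone, and its remaining substituent is an ethyl group. C8 and C5 share no bond in the reactant. C5-C8 forms between the imine carbon and the carbonyl carbon. C4-C5 breaks at the carbonyl carbon, and C3-C8 breaks at the imine carbon. C4-C3 rises to a double bond. At the saddle point C3, C4, C5 and C8 form a ring of four atoms. The step yields two molecules. One is ethene, in which C3 and C4 each bear two hydrogens and share the new double bond. In the other, C8 bears C5 in place of C3, and C5 bears C8 in place of C4. Both barriers count from the minimum at the reactant end of the path, at B3LYP-D3(BJ)/def2-SVP in the gas phase, with geometries and harmonic frequencies of that level; in this class one molecule passes through the saddle point. To the electronic barrier is added the change in zero-point energy, the energy that a molecule's vibrations keep even at absolute zero. For this step the calculation gives 94.4 kcal/mol in electronic energy and 91.6 kcal/mol with zero-point energy: its correction is -2.8 kcal/mol. The class is counted over 406 steps: their median correction is -2.8 kcal/mol, and four in five of them fall between -3.8 kcal/mol and -2.0 kcal/mol; the step told here lies inside that range. With only the electronic barrier of a further step in hand: take off 2.8 kcal/mol, keep 1.0 kcal/mol as margin; at least four of five counted steps lay inside. 94.4 kcal/mol less 2.8 kcal/mol leaves 91.6 kcal/mol; computed: 91.6 kcal/mol; the gap, 0.0 kcal/mol, lies inside the margin.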